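`Fc1cccc([N:6]=[N+:2]=[N-:5])c1.c1coc([C:8]#[CH:9])c1`

Two bonds have to form, N6-C8 and N5-C9, and none is drawn as breaking: `Fc1cccc([N:6]=[N+:2]=[N-:5])c1.c1coc([C:8]#[CH:9])c1>>Fc1cccc(-[n:6]2[n:2][n:5][cH:9][c:8]2-c2ccco2)c1`. As drawn, from left to right, this step is a 1,3-dipolar cycloaddition of an azide to an alkyne. I read the atoms one by one. N6 carries the fluorinated benzene ring. N2 sits between N6 and N5, and N5 is the terminal nitrogen of the azide. C8 carries the furan ring. C9 is the alkyne end, with its hydrogen. C8-C9 is drawn triple on the left and stands inside the new ring on the right. The product holds a new five-membered ring. The fluorinated ring and the furan ring end up on neighbouring ring atoms, N6 and C8.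

That settles the connectivity. Now the open questions. How high is the barrier to this step? Is that a single number, or does it move when I change the kind of energy I quote for the same saddle point? And where does the step end? I take them in order, and I keep the saddle point fixed throughout.

I need a reference for every energy. Here the level is ωB97M-V/def2-TZVP//B3LYP-D3(BJ)/def2-SVP in the gas phase, energies are told in electronic energy and a barrier is measured from the separated molecules, save where something else is named. I start from the bare electronic energy, where the calculation finds a barrier of 18.8 kcal/mol in electronic energy above the separated molecules at ωB97M-V/def2-TZVP//B3LYP-D3(BJ)/def2-SVP in the gas phase.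

Now I add the zero-point energy. That gives a barrier of 19.2 kcal/mol in electronic energy with zero-point energy above the separated molecules at ωB97M-V/def2-TZVP//B3LYP-D3(BJ)/def2-SVP in the gas phase. At B3LYP-D3(BJ)/def2-SVP in the gas phase, electronic energy with zero-point energy in place of electronic energy moves the barrier, counted from the separated molecules, by 0.4 kcal/mol: the two values count as about the same.

Enthalpy is my next stop. Here I get a barrier of 19.0 kcal/mol in enthalpy above the separated molecules at ωB97M-V/def2-TZVP//B3LYP-D3(BJ)/def2-SVP in the gas phase.

I move on to free energy and keep every mode harmonic. The calculation now has a barrier of 31.1 kcal/mol in free energy (harmonic, 1 atm) above the separated molecules at ωB97M-V/def2-TZVP//B3LYP-D3(BJ)/def2-SVP in the gas phase. At B3LYP-D3(BJ)/def2-SVP in the gas phase, free energy (harmonic, 1 atm) in place of electronic energy raises the barrier, counted from the separated molecules, by 12.3 kcal/mol.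

Next I change the treatment of the low modes. This version stands at a barrier of 32.7 kcal/mol in free energy (low modes after Grimme, 1 atm) above the separated molecules at ωB97M-V/def2-TZVP//B3LYP-D3(BJ)/def2-SVP in the gas phase.

One choice remains, the standard state. For dissolved molecules, the standard state of a free energy is the fixed reference concentration at which every species is counted. With harmonic modes, this choice brings a barrier of 29.2 kcal/mol in free energy (harmonic, 1 M) above the separated molecules at ωB97M-V/def2-TZVP//B3LYP-D3(BJ)/def2-SVP in the gas phase. With the low modes after Grimme, I arrive at a barrier of 30.8 kcal/mol in free energy (low modes after Grimme, 1 M) above the separated molecules at ωB97M-V/def2-TZVP//B3LYP-D3(BJ)/def2-SVP in the gas phase.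

That leaves the end of the path. The geometry level has a -61.3 kcal/mol reaction energy in electronic energy between the minima at the two ends of the path at B3LYP-D3(BJ)/def2-SVP in the gas phase. The home level has a -64.3 kcal/mol reaction energy in electronic energy between the minima at the two ends of the path at ωB97M-V/def2-TZVP//B3LYP-D3(BJ)/def2-SVP in the gas phase.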